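In the drawn reaction, `[N-:3]=[N+:9]=[O:1].C1COC(C[C:8]#[CH:2])O1>>C1COC(C[c:8]2[n:3][n:9][o:1][cH:2]2)O1`, the groups at the reacting atoms can be read directly from the structures. The alkyne carbon C2 bears one hydrogen. The alkyne carbon C8 bears a methylene group, and that methylene group is bonded to the acetal carbon of a dioxolane ring, a five-membered ring with two oxygen atoms flanking that carbon. As drawn, from left to right, this step is a 1,3-dipolar cycloaddition of nitrous oxide to an alkyne.

Nitrous oxide is drawn as a chain of three atoms, with a negative charge on the terminal nitrogen N3, a positive charge on the central nitrogen N9, and the oxygen O1 at the other end. Double bonds join N9-N3 and O1-N9. The alkyne partner brings the triple bond C2-C8. The new bond O1-C2 forms at the oxygen end of the chain, and the new bond N3-C8 forms at the nitrogen end. At the saddle point, the reacting atoms form a ring of five atoms. The product is drawn with a new five-membered ring, in which C2 now bears O1 and C8 now bears N3.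

Both barriers start from the separated molecules; B3LYP-D3(BJ)/def2-SVP, gas phase, is the level of geometries, harmonic frequencies and energies alike; in this class two molecules meet at the saddle point. At absolute zero the vibrations still hold energy, the zero-point energy; its change up to the saddle point corrects the electronic barrier. A barrier of 24.2 kcal/mol with zero-point energy stands beside this step's electronic barrier of 23.6 kcal/mol: the correction is +0.6 kcal/mol. The median of the corrections over 119 counted steps of this class is +0.6 kcal/mol; between +0.5 kcal/mol and +0.7 kcal/mol lie four of five; the step told here lies inside that range. For a further step of the class: its electronic barrier plus 0.6 kcal/mol, margin 0.1 kcal/mol: enough in at least four of five counted steps. 23.6 kcal/mol plus 0.6 kcal/mol makes 24.2 kcal/mol; computed: 24.2 kcal/mol; the gap, 0.0 kcal/mol, lies inside the margin.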